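Which bonds have to be made and broken in `C=CC[N+:9](=[CH2:7])[O-:8].C1CC1[CH:3]=[CH2:2]>>C=CC[N:9]1[CH2:7][CH2:2][C@@H:3](C2CC2)[O:8]1`, and how high is the barrier of this step? The step drawn here, read from left to right, is a 1,3-dipolar cycloaddition of a nitrone to an alkene. Two new bonds have to be made, C7-C2 and O8-C3, and no bond has to be broken outright. The nitrone `C=CC[N+:9](=[CH2:7])[O-:8]` contributes three atoms: the methylene carbon C7 is double-bonded to N9, and N9 carries a single bond to O8. As drawn, N9 bears the formal positive charge and O8 the formal negative charge. N9 also carries an allyl group, whose carbon-carbon double bond stays as it is in the step. The alkene `[CH2:2]=[CH:3]C1CC1` contributes the other two atoms: C2 is its terminal methylene carbon, and C3 is its inner carbon, double-bonded to C2 and bearing one hydrogen and a cyclopropyl group. The three-membered ring of that group stays closed as drawn. The new bonds pair the atoms in one particular way: C7 joins the unsubstituted alkene carbon C2, and O8 joins C3, the carbon with the cyclopropyl group. C7-N9 drops to a single bond, and C2-C3 drops to a single bond. N9-O8 is drawn as a single bond on both sides of the arrow. The transition state is endo, and at this saddle point the reacting atoms form a ring of five atoms: C7, C2, C3, O8 and N9. The product `C=CC[N:9]1[CH2:7][CH2:2][C@@H:3](C2CC2)[O:8]1` is neutral and holds a new five-membered ring, with the allyl group on N9, and with O8, the hydrogen and the cyclopropyl group on C3, a stereocentre as drawn. Barriers from the separated molecules, in electronic energy, in the gas phase, on geometries optimised at B3LYP-D3(BJ)/def2-SVP. This step's barrier is 7.4 kcal/mol at B3LYP-D3(BJ)/def2-SVP and 12.8 kcal/mol at ωB97M-V/def2-TZVP: it moves by +5.4 kcal/mol. That move has a median of +5.3 kcal/mol in its class (299 steps computed alike) and runs from +4.1 kcal/mol to +6.8 kcal/mol in eight of ten: this step lies inside that span. The barrier at B3LYP-D3(BJ)/def2-SVP with the class's median added came within 1.5 kcal/mol of the barrier at ωB97M-V/def2-TZVP in eight of ten or more of these steps: allow for as much on a next step of the class. Tried on this step: 12.7 kcal/mol expected, 12.8 kcal/mol found at ωB97M-V/def2-TZVP: off by 0.1 kcal/mol, inside the allowance.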